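`C[BH-:1](C)[O+:9]=[CH2:6]`

Start with boron, and take the left-hand structure as drawn. B1 carries two methyl groups and one hydrogen, H1, and its fourth bond goes to O9, so B1 has four neighbours and a formal negative charge. O9 holds the formal positive charge. It has two neighbours, B1 and C6, and its bond to C6 is drawn double. C6 is a methylene end: two hydrogens of its own and that double bond. You now have the whole cast, and here it is with its labels, left side and right side: `C[BH-:1](C)[O+:9]=[CH2:6]>>C[B:1](C)[O:9][CH3:6]`.

The step drawn here, read from left to right, is a hydride shift from boron to carbon in the Lewis adduct of a borane and a carbonyl compound.

Compare the two sides atom by atom. On the right, the former H1 stands on C6, so H1-C6 forms and B1-H1 breaks. C6 now has three hydrogens and O9: a methyl group on oxygen. C6-O9 drops to a single bond. B1 keeps its two methyl groups and O9, and has three neighbours. B1 and O9 are joined by a single line on both sides of the arrow. The formal charges on B1 and O9 are gone from the right-hand structure, and every atom there is neutral as drawn.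

You will want two conventions for the walk along the path. Energies are given in electronic energy at B3LYP-D3(BJ)/def2-SVP in the gas phase, unless something else is named, and a barrier is counted from the minimum at the reactant end of the path. Likewise, by bond order is meant the Wiberg bond order in the IAO basis, by charge the IAO charge. The path runs in one stage.

Where on that path does the transition state lie? The transition state comes at 20% of the stretch of the path in which the bonds change. Put your eye on B1-H1 and H1-C6 at that spot: 20% into the stretch of the path in which the bonds change, the electronic energy at B3LYP-D3(BJ)/def2-SVP in the gas phase stands at 11.2 kcal/mol above the minimum at the reactant end of the path; H1-C6 is 1.93 Å long (bond order 0.10), B1-H1 is 1.25 Å long (0.80). How far have the two bonds changed there, counted by bond order? The two forming and breaking bonds have made 13% of their change in bond order at the transition state, on average: by that measure (under 40% early, over 60% late) it is early; where it lies on the way, in per cent of the stretch, is another measure.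

And how high is the climb from the reactant end? The calculation gives a barrier of 11.2 kcal/mol in electronic energy above the minimum at the reactant end of the path at B3LYP-D3(BJ)/def2-SVP in the gas phase. Beside it stands a barrier of 10.8 kcal/mol in electronic energy above the minimum at the reactant end of the path at ωB97M-V/def2-TZVP//B3LYP-D3(BJ)/def2-SVP in the gas phase.

Now walk on along the path and keep to the same atoms. Where do B1-H1 and H1-C6 stand now? 76% into the stretch of the path in which the bonds change, the electronic energy at B3LYP-D3(BJ)/def2-SVP in the gas phase stands at 18.1 kcal/mol below the minimum at the reactant end of the path; H1-C6 is 1.16 Å long (bond order 0.75), B1-H1 is 1.63 Å long (0.16). At 76% of that stretch the path is not yet at its end: the energy there lies 34.3 kcal/mol above the minimum at the product end of the path. The step comes with a reaction energy in electronic energy between the minima at the two ends of the path at B3LYP-D3(BJ)/def2-SVP in the gas phase that comes to -52.4 kcal/mol.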